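`C1CC1[N+:6](=[CH2:5])[O-:1].COC(=O)C[C:4]#[C:7]C`

Question: what does the group on N6 do to the barrier when the nitrone `C=[N+]([O-])C1CC1`, with cyclopropyl on nitrogen, and the nitrone `C=[N+]([O-])CC`, with ethyl there, each add across the alkyne `CC#CCC(=O)OC`?

Answer: start with the drawing, here for the cyclopropyl member: `C1CC1[N+:6](=[CH2:5])[O-:1].COC(=O)C[C:4]#[C:7]C>>COC(=O)C[C:4]1=[C:7](C)[CH2:5][N:6](C2CC2)[O:1]1`. The nitrone carbon C5 is a methylene end, double-bonded to N6, and N6 also holds O1 and the varied group. On the alkyne, C4 carries the side chain with the ester group and C7 carries a methyl group. Two bonds form, C5-C7 and O1-C4, and they close a ring of five atoms that holds O1, C4, C7, C5 and N6. C5-N6 drops to a single bond, and C4 and C7 stay joined by a double bond in the product. The varied group stands on N6, an atom that forms neither new bond. N6 is next to both C5 and O1, so the change sits one atom removed from the forming bonds.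

From the structures one would expect the group on N6 to have only a weak influence on the step. The forecaster reasoned that a cyclopropyl group could donate a little electron density into the nitrone pi system, and that this would marginally favour bond formation. It reasoned that the same interaction would stabilise the planar nitrone in the ground state, and that part of this stabilisation would be lost on pyramidalization at N6. It judged that these two effects would largely cancel. The forecaster assumed that the cyclopropyl ring would be about as demanding as an ethyl group near nitrogen. The forecaster concluded that the two barriers would be the same, with a residual difference between them.

Here the level is ωB97M-V/def2-TZVP//B3LYP-D3(BJ)/def2-SVP in the gas phase, energies are told in electronic energy and a barrier is measured from the separated molecules, save where something else is named. The blind forecast that the two barriers would come out about the same does not hold: the barrier in electronic energy above the separated molecules at ωB97M-V/def2-TZVP//B3LYP-D3(BJ)/def2-SVP in the gas phase for the cyclopropyl member, 13.9 kcal/mol, is higher than that for the ethyl member, 11.4 kcal/mol. On the size of the difference, the blind forecast of 0.5 kcal/mol for the gap between the two barriers in electronic energy above the separated molecules at ωB97M-V/def2-TZVP//B3LYP-D3(BJ)/def2-SVP in the gas phase came out 2.0 kcal/mol too small. The barrier in electronic energy above the separated molecules at ωB97M-V/def2-TZVP//B3LYP-D3(BJ)/def2-SVP in the gas phase of the cyclopropyl member lies 2.5 kcal/mol above that of the ethyl member.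

The atoms beside N6 are C5 and O1, and the bonds to ask about are then C5-C7 and O1-C4, at the transition state of each member. By bond order is meant the Wiberg bond order in the IAO basis, at B3LYP-D3(BJ)/def2-SVP. The two members are about the same in the C5-C7 distance, the O1-C4 distance, the share of its change in bond order that C5-C7 has made and the share of its change in bond order that O1-C4 has made, all at the transition state. Along the path, the transition state is early in both members. Each member then ends in its ring, `COC(=O)CC1=C(C)CN(C2CC2)O1` for cyclopropyl and `CCN1CC(C)=C(CC(=O)OC)O1` for ethyl. The reaction energy in electronic energy between the separate, relaxed molecules of the two sides at ωB97M-V/def2-TZVP//B3LYP-D3(BJ)/def2-SVP in the gas phase for the ethyl member, -51.8 kcal/mol, and that for the cyclopropyl member, -52.1 kcal/mol, are about the same. To close the comparison, the barrier in electronic energy above the separated molecules at B3LYP-D3(BJ)/def2-SVP in the gas phase for the cyclopropyl member, 8.0 kcal/mol, is higher than that for the ethyl member, 5.7 kcal/mol.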